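Take the drawing first: `O=[C:8]1[CH:3]=[C:9](C(F)(F)F)[C@H:2]1c1ccncc1>>O=[C:8]=[CH:3]/[C:9](C(F)(F)F)=[CH:2]\c1ccncc1`. On the left stands a four-membered ring with a ketone in it, and every ring atom is a carbon. C8 is the carbonyl carbon. On one side of it lies C3, a vinyl carbon with one hydrogen; C3 is double-bonded to C9, and C9 carries the trifluoromethyl group. On the other side of C8 lies C2, the one saturated ring carbon and the one stereocentre. C2 carries a hydrogen and a six-membered ring of five carbons and one nitrogen, joined through the carbon across from that nitrogen, and its bond to C9 closes the four-membered ring. C8 and C9 stand across the ring from each other, with C2 and C3 as the links.

Now the right-hand side. The four-membered ring is gone: an open chain runs from the carbonyl oxygen through C8 and C3 to C9 and on to C2, and the nitrogen ring hangs at its end. C8 is now the middle carbon of a ketene, double-bonded to both the oxygen and C3. The trifluoromethyl group stays on C9, and C9 is now double-bonded to C2, which keeps its hydrogen and its nitrogen ring. C2 is no stereocentre any more; the drawing fixes the alkene geometry instead, with the nitrogen ring cis to C3 across the double bond from C9 to C2.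

One bond breaks in this step, the ring bond between the carbonyl carbon and the saturated carbon. The rest is a reshuffling of bond orders along the same carbon chain. How high is the barrier to this ring opening?

No structure was relaxed in a solvent: each number there rests on single points at the gas-phase geometries and is set against the gas phase; energies are electronic, at B3LYP-D3(BJ)/def2-SVP, the barrier counted from the minimum at the reactant end of the path; 0.5 kcal/mol or less counts as about the same. The calculation finds a barrier of 24.2 kcal/mol in the gas phase for this ring opening. The conductor-like model raises the barrier by 0.8 kcal/mol in acetonitrile and raises it by 0.4 kcal/mol in toluene: the second counts as about the same as in the gas phase. SMD raises the barrier by 1.2 kcal/mol in acetonitrile and raises it by 1.0 kcal/mol in toluene. Between the conductor-like model and SMD the barrier differs most for toluene: by 0.6 kcal/mol, SMD's being the higher. Charges are IAO charges. The labelled atoms are C8, the carbonyl carbon, C3, the vinyl carbon with one hydrogen, C9, the carbon with the trifluoromethyl group, and C2, the carbon with the nitrogen ring; at them C8-C2 breaks, C8-C3 rises to a double bond, C9-C2 rises to a double bond and C3-C9 drops to a single bond. The labelled atoms bear 0.21 e more charge, whatever its sign, at the transition state than at the reactant end of the path. Take 100 steps computed alike whose labelled atoms bear over 0.10 e more charge, signs aside, at the transition state: acetonitrile in the conductor-like model lowers the barrier in 64 of them, leaves it about the same in 21 and raises it in 15; this step is among the 15 with the higher barrier; in SMD acetonitrile raises this step's barrier.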